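At the reactant end of the path, before any bond has started to change, there is one neutral molecule, `C[C@@H](C(=O)C1CC1)[Si](C)(C)C`: a ketone with a trimethylsilyl group on the carbon next to its carbonyl carbon. The step as drawn, with its reacting atoms labelled, is `C[C@@H:9]([C:3](C1CC1)=[O:6])[Si:1](C)(C)C>>C/[CH:9]=[C:3](\C1CC1)[O:6][Si:1](C)(C)C`. As drawn, from left to right, this step is a 1,3-shift of a silyl group from carbon to oxygen.

Four atoms carry the change, and in the reactant they lie in an open chain: Si1 is bonded to C9, C9 to C3, and C3 to O6 by the carbonyl double bond. Si1 and O6 share no bond at this end of the path. C9 is a stereocentre as drawn, and besides Si1 and C3 it bears a methyl group and a hydrogen. C3 is the carbonyl carbon, and its third substituent, besides C9 and O6, is a cyclopropyl group. That group is a ring of three carbons, and it stands unchanged on both sides of the arrow. Si1 bears three methyl groups, and these travel with it unchanged. O6 has C3 as its one neighbour in the reactant.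

Across the arrow, one bond forms and one breaks. Si1-O6 forms, and Si1-C9 breaks. The two bonds between them change in order: C9-C3 rises to a double bond, and C3-O6 drops to a single bond. The product is a silyl enol ether, in which O6 carries the trimethylsilyl group and links it to C3. C3 still bears the cyclopropyl group, and C9 still bears its methyl group and its hydrogen. The stereocentre at C9 is gone, and the product is drawn with a defined geometry at its carbon-carbon double bond. Reactant and product are neutral isomers, so no atom enters or leaves. A path followed from the saddle point runs down to the ketone at one end and to the silyl enol ether at the other.

How far a bond has come means the share that it has made of its change in Wiberg bond order between the path's two ends; energies are electronic, at B3LYP-D3(BJ)/def2-SVP, in the gas phase, counted from the minimum at the reactant end of the path. 30.7 kcal/mol up to the saddle point, -7.7 kcal/mol from end to end of the path. The saddle point has Si1-O6 at 1.97 Å (bond order 0.41) and Si1-C9 at 2.29 Å (bond order 0.35). 55%: so far, on the mean, the two forming and breaking bonds have come at the saddle point; over 56 steps of the class, computed alike, the median is 54%, and the middle eight tenths run from 52% to 55%: this step lies at the upper edge of that span, within a point of its end. Up to a reaction energy of -7.7 kcal/mol, their median, these steps make up the more downhill half, with saddle points at a median of 54%; the other half at 54%: within a point of each other: in this class the two halves do not part; this step is of the more downhill half. Beside two other classes computed alike, from the most downhill on, each with its median reaction energy and the median of how far the bonds have come at its saddle points: a 1,3-dipolar cycloaddition of a sulfine (a thiocarbonyl oxide) to an alkyne, 524 steps: -57.1 kcal/mol, 30%; this step's class, 56 steps: -7.7 kcal/mol, 54%; a 1,3-silyl shift of an allylsilane, 45 steps: +4.2 kcal/mol, 52%. Eight of ten or more of the steps of this step's class keep within 2 points of its median; allow for as much on a next step of the class. At the more reliable ωB97M-V/def2-TZVP the median reaction energy for the 1,3-dipolar cycloaddition of a sulfine to an alkyne would be about -49 kcal/mol in place of -57.1 kcal/mol.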